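In `CCC[C@@H:4]([CH:9]=[CH2:8])[N+:6](C)(C)[O-:3]>>CCC/[CH:4]=[CH:9]/[CH2:8][O:3][N:6](C)C`, the reacting carbon C4 carries a propyl group, a hydrogen, a vinyl group and the nitrogen N6. That nitrogen bears two methyl groups, a formal positive charge and the oxygen O3, which holds a formal negative charge. As drawn, from left to right, this step is a [2,3]-Meisenheimer rearrangement of an allylic amine oxide. C9 is the inner carbon of the vinyl group, and C8 is its methylene end. In the reactant, the atoms O3, N6, C4, C9 and C8 run as an open chain with O3 and C8 at its two ends, and C4 is a stereocentre. The C4-N6 bond breaks, and the C8-O3 bond forms. C8-C9 drops to a single bond, and C9-C4 rises to a double bond. Every atom of `CCC/[CH:4]=[CH:9]/[CH2:8][O:3][N:6](C)C` is formally neutral: O3 links the methylene carbon C8 to N6, and a double bond, drawn trans, joins C9 to C4, now an alkene carbon bearing the propyl group. Gas phase, electronic energies, barriers from the reactant at its lowest located minimum; the geometries come from B3LYP-D3(BJ)/def2-SVP. This step's barrier reads 22.3 kcal/mol at M06-2X/def2-TZVP and 21.1 kcal/mol at ωB97M-V/def2-TZVP, a move by -1.2 kcal/mol. The moves of 91 steps computed alike in its class have the median -1.5 kcal/mol; eight of ten are found in the span from -1.9 kcal/mol to +0.1 kcal/mol: this step lies inside that span. A median move of -1.5 kcal/mol is less than the scatter around it: the allowance counts for more than the median; for a next step computed alike, put the ωB97M-V/def2-TZVP barrier at the M06-2X/def2-TZVP barrier plus the class's median, allowance 1.6 kcal/mol: eight of ten or more of the steps counted came within the allowance. By themselves this step's two barriers differ by 1.2 kcal/mol; the sum with the median is 20.8 kcal/mol, 0.3 kcal/mol the distance left: within the allowance. This step is one of the 91 steps counted.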